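How high is the barrier of the step `C/[CH:9]=[CH:2]\[CH:8]=[CH2:3].C1CC([CH:6]=[O:4])C1>>C[C@H:9]1[CH:2]=[CH:8][CH2:3][O:4][C@@H:6]1C1CCC1`, how does it read at different levels, and where does the step lead?

A methyl group sits on C9, one end of the diene, and the other end, C3, is a bare methylene. C2 and C8 form the inner part of the diene. The aldehyde carbon C6 carries the cyclobutyl group and is double-bonded to O4.

The step drawn here, read from left to right, is a hetero-Diels-Alder reaction of a diene with a heterodienophile.

Two bonds form, C9-C6 and C3-O4, and a ring of six atoms closes. C2-C8 rises to a double bond, C9-C2 and C8-C3 drop to single bonds, and C6-O4 drops to a single bond. The transition state is endo, with cyclobutyl as the reference group.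

The forecaster reasoned that an unactivated carbonyl group would be a poor partner for a simple diene. It expected the barrier to stand clearly above that of a comparable all-carbon cycloaddition. It thought the cis methyl group on C9 would make the reactive conformation costly to reach. The forecaster reasoned that two pi bonds becoming two sigma bonds would release energy. It expected a smaller payoff than in an all-carbon case, with a strong carbonyl pi bond to give up. It thought the adjacent methyl and cyclobutyl groups on the new ring would cost some energy too. The product should therefore lie below the separated reactants.

For what comes now, the level is ωB97M-V/def2-TZVP//B3LYP-D3(BJ)/def2-SVP in the gas phase, the energies are given in electronic energy and a barrier is counted from the separated molecules, unless something else is named. The calculation arrives at a barrier of 29.1 kcal/mol at ωB97M-V/def2-TZVP//B3LYP-D3(BJ)/def2-SVP in the gas phase, in electronic energy, above the separated molecules. The blind forecast of 30.0 kcal/mol for the barrier in electronic energy above the separated molecules at ωB97M-V/def2-TZVP//B3LYP-D3(BJ)/def2-SVP in the gas phase was 0.9 kcal/mol too high, which counts as a hit.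

The same saddle point can carry other numbers, depending on the method applied to it. Level after level on the same structures (the saddle point and the minima on both sides, from B3LYP-D3(BJ)/def2-SVP), the barrier in electronic energy above the separated molecules in the gas phase reads 24.1 kcal/mol at B3LYP-D3(BJ)/def2-SVP, 33.3 kcal/mol at B3LYP/6-31G(d), 21.9 kcal/mol at PBE0-D3(BJ)/def2-SVP and 29.1 kcal/mol at ωB97M-V/def2-TZVP. Two of those readings can be set against the level that supplied the geometries. Set against B3LYP-D3(BJ)/def2-SVP, B3LYP/6-31G(d)//B3LYP-D3(BJ)/def2-SVP raises the barrier, counted from the separated molecules, by 9.2 kcal/mol; both barriers are in electronic energy in the gas phase. Set against B3LYP-D3(BJ)/def2-SVP, PBE0-D3(BJ)/def2-SVP//B3LYP-D3(BJ)/def2-SVP lowers the barrier, counted from the separated molecules, by 2.2 kcal/mol; both barriers are in electronic energy in the gas phase.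

Where does the step lead? The step has a -20.6 kcal/mol reaction energy at B3LYP-D3(BJ)/def2-SVP in the gas phase, in electronic energy, between the minima at the two ends of the path. It shows a -23.3 kcal/mol reaction energy at ωB97M-V/def2-TZVP//B3LYP-D3(BJ)/def2-SVP in the gas phase, in electronic energy, between the minima at the two ends of the path. It also has a -27.5 kcal/mol reaction energy at ωB97M-V/def2-TZVP//B3LYP-D3(BJ)/def2-SVP in the gas phase, in electronic energy, between the separate, relaxed molecules of the two sides. The blind forecast of -20.0 kcal/mol for the reaction energy in electronic energy between the separate, relaxed molecules of the two sides at ωB97M-V/def2-TZVP//B3LYP-D3(BJ)/def2-SVP in the gas phase was 7.5 kcal/mol too high.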